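Start with what sits on the reacting atoms in this drawing: `CC[C:7](=O)[O:6]/[CH:2]=[N:3]/c1ccccc1F>>CC[C:7](=O)[N:3](c1ccccc1F)[CH:2]=[O:6]`. On the left, C7 carries an ethyl chain and a carbonyl oxygen, and its third bond goes to O6. O6 stands on C2, a carbon with a single hydrogen, and C2 is double-bonded to N3. N3 carries the benzene ring with its fluorine. What has to change? N3-C7 forms, O6-C7 breaks, C2-O6 rises to a double bond, and C2-N3 drops to a single bond. As drawn, from left to right, this step is a Mumm rearrangement.

How high would you put the barrier from the structures alone? The forecaster reasoned that N3 and C7 would have to meet in a tight ring. The forecaster thought that the aryl ring and its fluorine would make N3 a weak nucleophile. The ester carbonyl at C7 should be only moderately electrophilic. The forecaster concluded that these costs would together set the barrier. And the overall energy change? The forecaster argued that two amide-type carbonyls on one nitrogen should be worth more than the groups they replace. The new formyl carbonyl should be a strong bond, so the step was expected to run downhill. The forecaster judged that N3 sharing its lone pair so widely would limit the gain.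

Now for the numbers, and first the ground rules. Unless the sentence names something else, read every energy as electronic energy at ωB97M-V/def2-TZVP on geometries from B3LYP-D3(BJ)/def2-SVP in the gas phase and every barrier as measured from the reactant at its lowest located minimum. The calculation gives a 23.1 kcal/mol barrier at ωB97M-V/def2-TZVP//B3LYP-D3(BJ)/def2-SVP in the gas phase, in electronic energy, above the reactant at its lowest located minimum. The blind forecast of 30.0 kcal/mol for the barrier in electronic energy above the reactant at its lowest located minimum at ωB97M-V/def2-TZVP//B3LYP-D3(BJ)/def2-SVP in the gas phase turned out 6.9 kcal/mol too high.

But is that the only barrier you can quote for this saddle point? Bring in zero-point energy and you arrive at a 22.5 kcal/mol barrier at ωB97M-V/def2-TZVP//B3LYP-D3(BJ)/def2-SVP in the gas phase, in electronic energy with zero-point energy, above the reactant at its lowest located minimum. Enthalpy comes next, with a 22.1 kcal/mol barrier at ωB97M-V/def2-TZVP//B3LYP-D3(BJ)/def2-SVP in the gas phase, in enthalpy, above the reactant at its lowest located minimum. The first free energy on our list is a 23.8 kcal/mol barrier at ωB97M-V/def2-TZVP//B3LYP-D3(BJ)/def2-SVP in the gas phase, in free energy (harmonic, 1 atm), above the reactant at its lowest located minimum. Treat the low modes differently and you find a 23.3 kcal/mol barrier at ωB97M-V/def2-TZVP//B3LYP-D3(BJ)/def2-SVP in the gas phase, in free energy (low modes after Grimme, 1 atm), above the reactant at its lowest located minimum. What is a standard state? For a free energy of dissolved species, it is the fixed reference concentration at which each species is counted. Changing the standard state gives a 23.8 kcal/mol barrier at ωB97M-V/def2-TZVP//B3LYP-D3(BJ)/def2-SVP in the gas phase, in free energy (harmonic, 1 M), above the reactant at its lowest located minimum.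

Next, keep the structures and change the method. Level after level on the same structures (the saddle point and the minima on both sides, from B3LYP-D3(BJ)/def2-SVP), the barrier in electronic energy above the reactant at its lowest located minimum in the gas phase reads 21.1 kcal/mol at B3LYP-D3(BJ)/def2-SVP, 23.5 kcal/mol at B3LYP/6-31G(d), 20.5 kcal/mol at B3LYP-D3(BJ)/6-31G(d), 20.4 kcal/mol at B3LYP-D3(BJ)/def2-TZVP and 23.1 kcal/mol at ωB97M-V/def2-TZVP.

What about a surrounding medium? The barrier, counted from the reactant at its lowest located minimum, moves by 0.7 kcal/mol on the way from the gas phase into the SMD (solvation model based on density) continuum model of acetonitrile, at B3LYP-D3(BJ)/def2-SVP, in electronic energy: the two values count as about the same. Change the medium once more. The barrier, counted from the reactant at its lowest located minimum, moves by 1.0 kcal/mol on the way from the gas phase into the SMD (solvation model based on density) continuum model of toluene, at B3LYP-D3(BJ)/def2-SVP, in electronic energy: the two values count as about the same.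

Where does the step lead? The step has a reaction energy of -13.0 kcal/mol at ωB97M-V/def2-TZVP//B3LYP-D3(BJ)/def2-SVP in the gas phase, in electronic energy, between the reactant and the product, each at its lowest located minimum. The blind forecast of -15.0 kcal/mol for the reaction energy in electronic energy between the reactant and the product, each at its lowest located minimum at ωB97M-V/def2-TZVP//B3LYP-D3(BJ)/def2-SVP in the gas phase turned out 2.0 kcal/mol too low, which counts as a hit. The path has a reaction energy of -14.8 kcal/mol at ωB97M-V/def2-TZVP//B3LYP-D3(BJ)/def2-SVP in the gas phase, in electronic energy, between the minima at the two ends of the path.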